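`CC[N+:1](=[CH2:6])[O-:8].O=C/[CH:2]=[CH:3]/C(F)(F)F`

Start with the bonds you have to make and break: C6-C2 and O8-C3 are the two that form. Here is the step with its labels: `CC[N+:1](=[CH2:6])[O-:8].O=C/[CH:2]=[CH:3]/C(F)(F)F>>CC[N:1]1[CH2:6][C@@H:2](C=O)[C@H:3](C(F)(F)F)[O:8]1`.

The step drawn here, read from left to right, is a 1,3-dipolar cycloaddition of a nitrone to an alkene.

Now read the left-hand side with me. In `CC[N+:1](=[CH2:6])[O-:8]` you see N1 carrying the positive charge, with an ethyl group on it, a double bond to the methylene carbon C6 and a single bond to O8, which carries the negative charge. In `O=C/[CH:2]=[CH:3]/C(F)(F)F` the double bond joins C2 and C3; C2 bears the formyl group and C3 bears the trifluoromethyl group. The labels give you the pairing: C6 meets C2, and O8 meets C3. Across the arrow, C6-N1 drops to a single bond, and C2-C3 drops to a single bond as well. On the right-hand side N1 and O8 carry no formal charge, and the ring there has five atoms: N1, C6, C2, C3 and O8. The calculation follows the exo, s-trans form of the step, with the formyl group as the reference for exo.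

That much you can read from the drawing. Now the numbers, and a convention for them. Unless the sentence names something else, read every energy as electronic energy at B3LYP-D3(BJ)/def2-SVP in the gas phase and every barrier as measured from the complex of the two partners. Also, the bond orders are of Wiberg's kind, in the IAO basis and the charges are IAO charges.

Look now at the two pairs of atoms that have to join, C6 with C2 and O8 with C3. 27% of the way along the stretch of the path in which the bonds change, the electronic energy at B3LYP-D3(BJ)/def2-SVP in the gas phase lies 5.6 kcal/mol above the complex of the two partners; C6-C2 measures 2.55 Å (bond order 0.13), O8-C3 measures 2.20 Å (0.20).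

Do C6-C2 and O8-C3 change one after the other, or do they change as a pair? Along the path O8-C3 and C6-C2 change together, and the path runs in one stage.

Where does the transition state lie on this stretch? The transition state comes at 53% of the stretch of the path in which the bonds change. And how early or late is it? Early or late is judged here by the bond orders: on average the two forming bonds have come 39% of their way at the transition state (early under 40%, late over 60%), which makes it early; the place on the way, in per cent of the stretch, is a second measure.

How high is it? The calculation arrives at a barrier that comes to 9.1 kcal/mol in electronic energy above the complex of the two partners at B3LYP-D3(BJ)/def2-SVP in the gas phase. Beside it stands a barrier that comes to 11.2 kcal/mol in electronic energy above the complex of the two partners at ωB97M-V/def2-TZVP//B3LYP-D3(BJ)/def2-SVP in the gas phase.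

Go back to the forming bonds, C6-C2 and O8-C3, at that saddle point. 53% of the way along the stretch of the path in which the bonds change, the electronic energy at B3LYP-D3(BJ)/def2-SVP in the gas phase lies 9.1 kcal/mol above the complex of the two partners; C6-C2 measures 2.21 Å (bond order 0.36), O8-C3 measures 1.96 Å (0.43). From the point at 53% of that stretch the energy has 30.2 kcal/mol yet to fall to the minimum at the product end of the path. The whole step carries a -21.1 kcal/mol reaction energy in electronic energy between the minima at the two ends of the path at B3LYP-D3(BJ)/def2-SVP in the gas phase.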